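The forecaster saw the structures and the bonds that change, and it saw no number of the calculation. Energies and geometries along the path lay outside its view.

The reaction as drawn is `C[N:2]=[N+:7]=[N-:6].N#CC[CH:1]=[CH2:9]>>C[N:2]1[N:7]=[N:6][CH2:9][C@@H:1]1CC#N`. The step drawn here, read from left to right, is a 1,3-dipolar cycloaddition of an azide to an alkene. Partner A is `C[N:2]=[N+:7]=[N-:6]`, which bears N2, N6 and N7, and partner B is `[CH2:9]=[CH:1]CC#N`, which bears C1 and C9. Partner A carries a methyl group on N2, N7 stands in the middle of the chain of three nitrogens, and N6 sits at its open end. Partner B has a terminal methylene carbon, C9, joined by a double bond to C1, and C1 carries the cyanomethyl arm. The cyano group is one carbon removed from that double bond. Two bonds form, N2-C1 and N6-C9. The three nitrogens and the two alkene carbons then make up the product, a ring of five atoms in which N2 bears the methyl group and C1 bears the arm.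

From these structures the forecaster mistakenly reasoned that the methyl group would make N2 the less nucleophilic end of the azide, when the substituted nitrogen is in fact the more nucleophilic end. On that mistaken premise it expected N6 to be the more electron-rich end, and it also saw N6 as the more exposed one. N6 should approach the terminal C9, and N2 should approach the substituted C1. The forecaster concluded that N6-C9 should be shorter than N2-C1 at the transition state. With the cyano group one carbon removed, the alkene should be only slightly electron-poor. The azide should then be a poor electronic match for it. From that mismatch the forecaster inferred a value for the barrier above the complex of the two partners. The transition state was thought to be central, midway between reactants and product.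

The calculation then supplies the transition state itself. On the side of the methyl-bearing nitrogen the optimised structure has N2-C1 at 2.14 Å at the transition state. The forecast of 2.30 Å for N2-C1 was 0.16 Å too long. On the side of the terminal nitrogen it has N6-C9 at 2.11 Å. The forecast of 2.17 Å for N6-C9 was 0.06 Å too long, which counts as a hit. N2-C1 at the transition state, 2.14 Å, and N6-C9, 2.11 Å, are about the same. The finished ring has N2-C1 at 1.46 Å at the product end of the path and N6-C9 at 1.48 Å.

For a measure of the bonding, by bond order is meant the Wiberg bond order in the IAO basis, by charge the IAO charge, at B3LYP-D3(BJ)/def2-SVP. How far have the bonds come at the saddle point? The two new bonds appear as N2-C1 with a bond order of 0.34 at the transition state and N6-C9 with a bond order of 0.39. The azide chain and the alkene show N2-N7 with a bond order of 1.44, C1-C9 with a bond order of 1.54 and N7-N6 with a bond order of 2.08. Along the path the bonds change in one stage. N2-C1 stands at 34% of its change in bond order at the transition state, and N6-C9 stands at 38% of its change in bond order. N6-C9 and N2-C1 are about equally far along at the transition state. On average the two forming bonds stand at 36% of their change in bond order at the transition state. On the place of the saddle point along the path, the blind forecast that the transition state would be central does not hold: this is an early transition state.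

Energies come last. For these, unless something else is named, an energy here is an electronic energy at ωB97M-V/def2-TZVP on geometries from B3LYP-D3(BJ)/def2-SVP in the gas phase and a barrier is counted from the complex of the two partners. The ring closure as a whole comes with a reaction energy of -27.3 kcal/mol between the minima at the two ends of the path, in electronic energy at ωB97M-V/def2-TZVP//B3LYP-D3(BJ)/def2-SVP in the gas phase. Between the frontier orbitals of the partners, the gap from the HOMO of partner B to the LUMO of partner A at B3LYP-D3(BJ)/def2-SVP, 7.1 eV, is larger than the gap from the HOMO of partner A to the LUMO of partner B at B3LYP-D3(BJ)/def2-SVP, 6.5 eV. The cost of reaching the saddle point divides between the two molecules. The electronic distortion energy of partner B at B3LYP-D3(BJ)/def2-SVP in the gas phase, 8.7 kcal/mol, is smaller than that of partner A, 21.6 kcal/mol. The 21.6 kcal/mol of electronic energy to distort partner A, the 8.7 kcal/mol of electronic energy to distort partner B and the electronic interaction energy of -18.2 kcal/mol between them add up to the barrier of 12.1 kcal/mol in electronic energy above the separated molecules at B3LYP-D3(BJ)/def2-SVP in the gas phase. The last energy is a 22.3 kcal/mol barrier above the complex of the two partners, in electronic energy at ωB97M-V/def2-TZVP//B3LYP-D3(BJ)/def2-SVP in the gas phase. The blind forecast of 22.5 kcal/mol for the barrier in electronic energy above the complex of the two partners at ωB97M-V/def2-TZVP//B3LYP-D3(BJ)/def2-SVP in the gas phase was 0.2 kcal/mol too high, which counts as a hit.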